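Student: In `C[C:4](N)([C:9]#[N:5])[NH2:2]>>C[C:4]1(N)[N:5]=[C:9]1[NH2:2]`, what happens to the bonds on the way from the open nitrile to the small ring, and where does the energy peak?

Start with the bonds, named by their labels. N2-C9 forms, so the amino nitrogen N2 ends up on the carbon of the cyano group. C4-N5 forms, and this is the bond that closes the ring. C4-N2 breaks, which frees that amino group from the central carbon. C9-N5, drawn as a triple bond in the reactant, is drawn as a double bond in the product.

Now look at the two structures. The reactant `C[C:4](N)([NH2:2])[C:9]#[N:5]` has one carbon, C4, that carries a methyl group, two amino groups and the cyano group. In the product `C[C:4]1(N)[N:5]=[C:9]1[NH2:2]` the atoms C4, N5 and C9 make a ring of three, the methyl group and one amino group are still on C4, and N2 sits on C9. The amino group has moved over by one carbon, and the nitrile nitrogen has taken up the place on C4. The four reacting atoms N2, C9, N5 and C4 form a ring of four atoms at the transition state.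

That leaves several things open. Do the three bonds change in one stage? Which of them moves before which? Where on the path is the top, and how high is it?

Two conventions are needed for the walk along the path. For the bonds, charges are IAO charges and bond orders are Wiberg bond orders in the IAO basis. For the energies, the level is B3LYP-D3(BJ)/def2-SVP in the gas phase and the energies are given in electronic energy, unless something else is named; a barrier is counted from the minimum at the reactant end of the path.

Take the shape of the path to begin with: along the path the bonds change in one stage.

Now walk in from the reactant end and stop where the amino nitrogen N2 stands between its old partner C4 and its new partner C9. Watch these two distances, and check how far N5 still is from C4. In the calculation, at 25% of the stretch of the path in which the bonds change the electronic energy at B3LYP-D3(BJ)/def2-SVP in the gas phase is 62.2 kcal/mol above the minimum at the reactant end of the path, with N2-C9 at 1.69 Å (bond order 0.54), C4-N5 at 2.56 Å (0.06), C4-N2 at 1.95 Å (0.46).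

The top is close by: the transition state comes at 30% of the stretch of the path in which the bonds change. For the height, the calculation gives a barrier in electronic energy above the minimum at the reactant end of the path at B3LYP-D3(BJ)/def2-SVP in the gas phase that comes to 63.1 kcal/mol. On the same geometries the second method yields a barrier in electronic energy above the minimum at the reactant end of the path at ωB97M-V/def2-TZVP//B3LYP-D3(BJ)/def2-SVP in the gas phase that comes to 66.6 kcal/mol.

Past the top, the thing to look at is the ring closure. Keep an eye on the distance between N5 and C4 and on its bond order, and read the other two bonds beside it. Further on, at 50% of the stretch of the path in which the bonds change the electronic energy at B3LYP-D3(BJ)/def2-SVP in the gas phase is 54.8 kcal/mol above the minimum at the reactant end of the path, with N2-C9 at 1.48 Å (bond order 0.88), C4-N5 at 2.42 Å (0.28), C4-N2 at 2.29 Å (0.13).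

What remains is the question of sequence for the ring-closing bond against the migration of the amino group. On the side of the new bond to the cyano carbon, along the path N2-C9 changes before C4-N5. On the side of the bond that is given up, along the path C4-N2 changes before C4-N5.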